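How high is the barrier of this step, and what should I allow for on a next step like it?

Start with the groups at the reacting atoms, as the reaction is drawn: `COC(=O)c1ccccc1[C:4]1=[CH:5][C:3](=[O:8])[C:1](=[O:6])[O:9]1>>COC(=O)c1ccccc1[C:4]([CH:5]=[C:3]=[O:8])=[O:9].[C-:1]#[O+:6]`. As drawn, from left to right, this step is a loss of carbon monoxide from a furan-2,3-dione to an alpha-oxoketene.

The reactant is built on a five-membered ring of C1, C3, C5, C4 and O9, and O9 is its one ring oxygen. C1 and C3 are neighbouring carbonyl carbons. C1 bears O6 and is bonded to O9, while C3 bears O8 and is bonded to C5. C5 carries one hydrogen and is joined to C4 by the double bond of the ring. C4 carries the substituent, a benzene ring, and the adjacent benzene carbon bears a methyl ester group. No bond of the benzene ring or of the ester group changes in this step.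

Two bonds break, and both are at C1: O9-C1 and C1-C3. C1 departs with O6 as carbon monoxide, `[C-:1]#[O+:6]`. C1-O6 is drawn double in the reactant and triple in this product, with a formal negative charge on C1 and a formal positive charge on O6. The ring is now open. O9-C4 rises to a double bond, C5-C4 drops to a single bond, and C3-C5 rises to a double bond. C3-O8 is drawn double on both sides.

In `COC(=O)c1ccccc1[C:4](=[O:9])[CH:5]=[C:3]=[O:8]` the new feature is the open chain of O9, C4, C5, C3 and O8: C4 is a ketone carbon bearing O9 and the benzene ring, and C3 bears double bonds to C5 and O8, with the hydrogen still on C5.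

Electronic energies in the gas phase, barriers from the reactant at its lowest located minimum; both levels on geometries from B3LYP-D3(BJ)/def2-SVP. 27.9 kcal/mol at B3LYP-D3(BJ)/def2-SVP, 24.1 kcal/mol at B3LYP-D3(BJ)/def2-TZVP: this step's barrier moves by -3.8 kcal/mol between the two. Its class, 219 steps computed alike, has a median of -3.4 kcal/mol for that change, with eight of ten from -4.3 kcal/mol to -2.9 kcal/mol: this step lies inside that span. A next step of this class computed alike: its barrier at B3LYP-D3(BJ)/def2-SVP plus the class's median, give or take 0.9 kcal/mol, is what to expect at B3LYP-D3(BJ)/def2-TZVP: it held in eight of ten or more of these steps. On this step itself 27.9 kcal/mol with the median added gives 24.5 kcal/mol, 0.4 kcal/mol from the 24.1 kcal/mol at B3LYP-D3(BJ)/def2-TZVP: within that allowance.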